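`CC[CH:2]=[C:5]=O.CC(C)(C)C=[C:4]=[O:7]`

C2-C4 forms, C5-O7 forms, C2-C5 drops to a single bond, C4-O7 drops to a single bond: that's the full list for this step, two new bonds and two bonds reduced in order, with nothing breaking away as drawn. Two molecules go in and one comes out.

Partner one is ethylketene, `CC[CH:2]=[C:5]=O`. C2 is its substituted end: it carries the ethyl group and one hydrogen, and it is double-bonded to C5. C5 is the central ketene carbon, and its other double bond goes to an unlabelled oxygen. So in this molecule the reacting pair is the carbon-carbon double bond, and the ethyl group sits directly on one of the reacting atoms.

Partner two is tert-butylketene, `CC(C)(C)C=[C:4]=[O:7]`. Here the reacting pair is the carbon-oxygen double bond: C4 is the central ketene carbon and O7 is its oxygen. The other double bond of C4 goes to an unlabelled carbon, which carries the tert-butyl group and one hydrogen. Note for later: the tert-butyl group is therefore next to a reacting atom, one carbon out from C4, and not on it.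

The product is `CC[C@H:2]1[C:5](=O)[O:7]/[C:4]1=C/C(C)(C)C`, a single four-membered ring. Going round it: C2, C5, O7, C4, back to C2. Three ring atoms are carbons and one is oxygen. The ethyl group stays on C2, which keeps its hydrogen and is drawn as a stereocentre. C5 keeps its unlabelled oxygen as a ring carbonyl, and it is bonded to ring oxygen O7. C4 keeps its double bond to the unlabelled carbon, which now lies outside the ring and still carries the tert-butyl group, so the product has an exocyclic alkene with a drawn geometry.

A card of this reaction's class is counted over 35 reactions that we have computed ourselves, each with a path that joins its two ends; each is, as drawn, a [2+2] cycloaddition of two ketenes to a 4-alkylidene beta-lactone (the diketene type); all of them pair two monosubstituted ketenes, lie outside the larger kinds of varied group among these, and have 11 to 14 non-hydrogen atoms in all. The level is ωB97M-V/def2-TZVP//B3LYP-D3(BJ)/def2-SVP in the gas phase, the energies are electronic, and a barrier counts from the separated molecules. The card's barriers have a median of 18.5 kcal/mol; eight of ten lie between 11.2 kcal/mol and 25.5 kcal/mol. The card's test on itself: each member is left out in turn and given the median of the others; the mean absolute error is 4.8 kcal/mol, and 26% of the estimates lie within two kcal/mol. This reaction's own estimate, made without it, is 18.4 kcal/mol. Calculated, the barrier is 23.9 kcal/mol. Among the card's barriers this one lies inside the span that holds eight of ten. The estimate is 5.5 kcal/mol too low; this miss is larger than the card's mean error, 4.8 kcal/mol. At the saddle point, C2-C4: between 1.63 Å and 1.89 Å in eight of ten of the card's reactions, 1.72 Å by the card's estimate, 1.65 Å in the calculation; C5-O7: between 2.35 Å and 2.48 Å in eight of ten of the card's reactions, 2.41 Å by the card's estimate, 2.43 Å in the calculation. By how far its bonds have changed, this is a central transition state.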